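Made and broken bonds, by label, read straight off `C=[CH2:9].C[N:3](O)[C:1]#N>>C[NH:3]O.C=[CH:9][C:1]#N`. In this step a carbon-carbon bond forms, a hydrogen-nitrogen bond forms, a carbon-hydrogen bond breaks and a carbon-nitrogen bond breaks; the steps of its class, steps that start from two molecules, taken from a public data set and computed anew, all share this pattern of bonds between the same elements. The sorting looks at the changing bonds and at which of them share an atom, at nothing beyond in the molecules; the members hold up to 10 non-hydrogen atoms.

Note to self, start with the partners. The first is ethylene, `C=[CH2:9]`. C9 is one of its two alkene carbons, double-bonded to an unlabelled methylene end, and it bears H9 and one further hydrogen. The second molecule, `C[N:3](O)[C:1]#N`, has everything gathered on one nitrogen: N3 bears a methyl group, a hydroxyl group and a cyano group, the last attached through C1. C1 is triply bonded to the cyano nitrogen. Neither molecule has a ring or a formal charge as drawn.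

Two bonds break: C9-H9 is lost from ethylene and N3-C1 is lost from the nitrogen compound. The two new bonds are C1-C9 and N3-H9, and each one joins atoms from different partners. At the saddle point, C1, C9, H9 and N3 are the ring of four reacting atoms. In the products, N3 bears the former H9 in the hydroxylamine `C[NH:3]O`, and C9 bears the cyano group in acrylonitrile, `C=[CH:9][C:1]#N`. In effect, the hydrogen on C9 and the cyano group on N3 trade places.

Electronic energies in the gas phase, barriers from the separated molecules; both levels on geometries from B3LYP-D3(BJ)/def2-SVP. This step's barrier reads 67.9 kcal/mol at B3LYP-D3(BJ)/def2-SVP and 76.2 kcal/mol at ωB97M-V/def2-TZVP, a move by +8.3 kcal/mol. Over 130 steps of the class, computed alike, that change has a median of +4.6 kcal/mol; its middle eight tenths run from +3.1 kcal/mol to +6.4 kcal/mol: this step lies over the upper end of that span. What carries over to a next step computed alike is the barrier at B3LYP-D3(BJ)/def2-SVP plus the class's median, with an allowance of 1.8 kcal/mol, as an estimate of the barrier at ωB97M-V/def2-TZVP: eight of ten or more of the counted steps lay inside. If nothing is added, this step's barrier at B3LYP-D3(BJ)/def2-SVP is 8.3 kcal/mol off the one at ωB97M-V/def2-TZVP; adding the median gives 72.5 kcal/mol and leaves 3.7 kcal/mol: outside the allowance. The 130 steps counted include this step.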